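`N#CC[C:5](CC#N)=[CH:3][CH2:1][N:7]=[N+:4]=[N-:8]>>N#CC[C:5](CC#N)([CH:3]=[CH2:1])[N:8]=[N+:4]=[N-:7]`

`N#C[C:5](C#N)=[CH:3][CH2:1][N:7]=[N+:4]=[N-:8]>>N#C[C:5](C#N)([CH:3]=[CH2:1])[N:8]=[N+:4]=[N-:7]`

The two reactions drawn here belong to one class: read from left to right, each is a [3,3]-sigmatropic shift of an allylic azide (Winstein rearrangement).

Same in both reactions: the allylic azide core. C1 is a methylene carbon joined to C3, and C3 is drawn double-bonded to C5. The azide chain runs N7, N4, N8, hanging from C1 through N7, with N8 as its free end. The bond changes are the same as well: N8-C5 forms and N7-C1 breaks. C3-C5 drops to a single bond, and C1-C3 rises to a double bond. The azide ends up attached through N8, N7 becomes its free end, and N4 stays in the middle.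

The one thing changed is the group on C5, and each molecule carries it twice. C5 is an atom that gets a new bond, so the group sits directly on a reacting atom. In the cyanomethyl member, C5 carries two cyanomethyl groups, with a methylene carbon between C5 and each nitrile. In the cyano member, C5 carries two cyano groups, each nitrile carbon bonded straight to C5.

The products are tertiary allylic azides. In each, C5 holds N8, C3 and its two unchanged groups, and C1 is a terminal methylene of the new vinyl group.

A gap is called only where it is larger than 1.0 kcal/mol; the geometries come from B3LYP-D3(BJ)/def2-SVP for both kinds of energy, the harmonic frequencies from the same level; all barriers here come from one level, B3LYP-D3(BJ)/def2-SVP, in the gas phase; the two barriers have the same kind of zero: the reactant at its lowest located minimum; the free energies are for 298.15 K, each molecule taken as an ideal gas at 1 atm.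

For the cyanomethyl member the barrier in electronic energy is 25.0 kcal/mol, for the cyano member it is 32.3 kcal/mol: the cyanomethyl member has the lower barrier, by 7.3 kcal/mol.

The cyanomethyl member's barrier stands at 25.8 kcal/mol and the cyano member's at 32.3 kcal/mol in free energy; between the two lies a gap of 6.5 kcal/mol, the cyanomethyl member being the lower.

With the change of the kind of energy the cyanomethyl member's barrier moves by +0.8 kcal/mol and the cyano member's by 0.0 kcal/mol; with its sign, as the cyano member's barrier less the cyanomethyl member's, the gap reads +7.3 kcal/mol and then +6.5 kcal/mol: a move of 0.8 kcal/mol.

For the 106 pairs counted in this class, which 82 reactions make up, a gap moves by 0.3 kcal/mol in the median where a barrier moves by 0.1 kcal/mol (sizes alone), and by 0.6 kcal/mol or less in eight pairs of ten; the order that is called in electronic energy, in 92 pairs, stands in free energy in 87, is turned round in none and is too close to call in 5; the count takes in this pair too.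

As for a further pair of this class, take the gap in electronic energy as the estimate of the gap in free energy, usually to within 0.6 kcal/mol; a barrier's own median move, 0.1 kcal/mol, does not exceed a gap's 0.3 kcal/mol; what is counted is what the change of the kind of energy does to a pair's gap, not the error of the harmonic treatment.

This pair's own move of the gap, 0.8 kcal/mol, lies beyond the 0.6 kcal/mol that covers eight cases of ten; and the order stands: the lower barrier is the cyanomethyl member's in electronic energy and in free energy.

How often such an estimate holds was counted on some computed cases of the class; for further cases it may hold less often.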